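How do the bonds change in `CC(=O)N(C)C[CH2:9][C:8](=O)[N:3]=[N+:2]=[N-:5]>>CC(=O)N(C)C[CH2:9][N:3]=[C:8]=O.[N:2]#[N:5]`, and where along its path does the saddle point of this step lie among steps of its kind?

Take the bonds to be made and broken: C9-N3 forms, C9-C8 breaks and N3-N2 breaks. That makes one bond formed and two broken, and in the same step C8-N3 rises to a double bond and N2-N5 rises to a triple bond. As drawn, from left to right, this step is a Curtius rearrangement.

Now let us read the molecules one at a time. The reactant `CC(=O)N(C)C[CH2:9][C:8](=O)[N:3]=[N+:2]=[N-:5]` is an open chain that ends in an acyl azide. C8 is a carbonyl carbon with three neighbours: its oxygen, C9 and N3. From N3 the azide chain runs on through N2 to N5, with a formal positive charge on N2 and a formal negative charge on N5.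

The one reactant gives two products. The isocyanate `CC(=O)N(C)C[CH2:9][N:3]=[C:8]=O` holds the whole carbon skeleton. In it N3 is bonded to C9 by a single bond and to C8 by a double bond, and C8 keeps its double bond to oxygen, so C8 now has two neighbours. The other product, `[N:2]#[N:5]`, is a nitrogen molecule made of N2 and N5. Neither product carries a formal charge.

Next, look at what the reacting atoms bear. C9 is the atom that changes partner: it is a methylene carbon, bonded to C8 on the left of the arrow and to N3 on the right. Its two hydrogens and its neighbouring methylene carbon stay on it throughout. N3 bears nothing beyond the atoms already named, and the same goes for C8 apart from its oxygen. The nearest group along the chain is an amide nitrogen, one carbon away from C9. That nitrogen bears a methyl group and an acetyl group, and both are drawn alike on the two sides of the arrow. The chain from C9 outwards passes whole into the isocyanate.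

At B3LYP-D3(BJ)/def2-SVP in the gas phase: electronic energies, counted from the minimum at the reactant end of the path; a bond's progress is the share made of its change in Wiberg bond order between the path's two ends. The barrier comes to 35.1 kcal/mol, the reaction energy to -47.6 kcal/mol. The saddle point in numbers: C9-N3 2.17 Å (bond order 0.16), C9-C8 1.58 Å (bond order 0.79) and N3-N2 1.82 Å (bond order 0.46). At the saddle point the three forming and breaking bonds have come 35% of their way on the mean; its class, 165 steps computed alike, has a median of 35%, with eight of ten from 33% to 36%: this step lies at that median. Of these steps the half with a reaction energy of -47.7 kcal/mol or under has its saddle points at a median of 35%, the other half at 35%: within a point of each other: in this class the two halves do not part; this step is of the less downhill half. Beside two other classes computed alike, from the most downhill on, each with its median reaction energy and the median of how far the bonds have come at its saddle points: this step's class, 165 steps: -47.7 kcal/mol, 35%; a 6 pi electrocyclic ring closure, 174 steps: -22.7 kcal/mol, 40%; a four-electron ring opening of a 1-azetine, 284 steps: -6.2 kcal/mol, 46%. Within 2 points of the median of this step's class: there lie eight of ten or more of its steps, and so much a next step of the class has to allow for. On the same geometries the more reliable ωB97M-V/def2-TZVP gives this step a barrier of 27.2 kcal/mol and a reaction energy of -55.2 kcal/mol. At ωB97M-V/def2-TZVP the median reaction energy for this step's class would be about -56 kcal/mol in place of -47.7 kcal/mol.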